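`CC(=O)/[C:9](C)=[S+:5]/[O-:6].FC[C:8]#[CH:2]`

Two bonds have to be made, C9-C2 and O6-C8, in this reaction: `CC(=O)/[C:9](C)=[S+:5]/[O-:6].FC[C:8]#[CH:2]>>CC(=O)[C@@:9]1(C)[S:5][O:6][C:8](CF)=[CH:2]1`. No bond is drawn as broken outright, but C9-S5 drops to a single bond, and the triple bond C2-C8 becomes a double bond. The product ring holds five atoms: C9, S5, O6, C8 and C2. As drawn, from left to right, this step is a 1,3-dipolar cycloaddition of a sulfine (a thiocarbonyl oxide) to an alkyne. This sulfine has two forms, and this step starts from the one with the larger group on carbon across from the oxygen; its barrier and reaction energy count from that form alone.

How high is the climb to the saddle point, and does it stay one figure once the kind of energy changes or the zero moves? Which figure do I take when I plan a run?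

To start, unless the sentence names something else, read every energy as electronic energy at ωB97M-V/def2-TZVP on geometries from B3LYP-D3(BJ)/def2-SVP in the gas phase and every barrier as measured from the separated molecules. On that footing the step has a barrier that comes to 21.6 kcal/mol in electronic energy above the separated molecules at ωB97M-V/def2-TZVP//B3LYP-D3(BJ)/def2-SVP in the gas phase. Zero-point energy comes in next, and the calculation finds a barrier that comes to 22.6 kcal/mol in electronic energy with zero-point energy above the separated molecules at ωB97M-V/def2-TZVP//B3LYP-D3(BJ)/def2-SVP in the gas phase. Enthalpy is the next kind, and here the step carries a barrier that comes to 21.9 kcal/mol in enthalpy above the separated molecules at ωB97M-V/def2-TZVP//B3LYP-D3(BJ)/def2-SVP in the gas phase. For free energy, the harmonic treatment gives a barrier that comes to 36.0 kcal/mol in free energy (harmonic, 1 atm) above the separated molecules at ωB97M-V/def2-TZVP//B3LYP-D3(BJ)/def2-SVP in the gas phase. The treatment of low modes after Grimme places each vibration's entropy between that of a harmonic oscillator and that of a free rotor, closer to the rotor the softer the vibration, and leaves zero-point energy and enthalpy harmonic. With that treatment the step comes out with a barrier that comes to 36.1 kcal/mol in free energy (low modes after Grimme, 1 atm) above the separated molecules at ωB97M-V/def2-TZVP//B3LYP-D3(BJ)/def2-SVP in the gas phase. Swapping the standard state, the harmonic treatment gives a barrier that comes to 34.1 kcal/mol in free energy (harmonic, 1 M) above the separated molecules at ωB97M-V/def2-TZVP//B3LYP-D3(BJ)/def2-SVP in the gas phase and the low-mode treatment gives a barrier that comes to 34.2 kcal/mol in free energy (low modes after Grimme, 1 M) above the separated molecules at ωB97M-V/def2-TZVP//B3LYP-D3(BJ)/def2-SVP in the gas phase.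

From where is the barrier counted? Two zeros are on offer: the separated molecules and the complex of the two partners. Counted from the complex of the two partners the barrier in electronic energy at B3LYP-D3(BJ)/def2-SVP in the gas phase is 7.4 kcal/mol higher than counted from the separated molecules. Keep basis-set superposition in mind: with a double-zeta basis, partners that sit close use each other's basis functions, so the complex and the saddle point both come out a few kcal/mol too low relative to the separated molecules. Back to the main figures. Taking the complex as the zero, the step has a barrier that comes to 26.5 kcal/mol in electronic energy above the complex of the two partners at ωB97M-V/def2-TZVP//B3LYP-D3(BJ)/def2-SVP in the gas phase. The same zero carries a barrier that comes to 29.0 kcal/mol in free energy (low modes after Grimme, 1 atm) above the complex of the two partners at ωB97M-V/def2-TZVP//B3LYP-D3(BJ)/def2-SVP in the gas phase and also a barrier that comes to 29.0 kcal/mol in free energy (low modes after Grimme, 1 M) above the complex of the two partners at ωB97M-V/def2-TZVP//B3LYP-D3(BJ)/def2-SVP in the gas phase.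

Where does the step lead? The step shows a -46.9 kcal/mol reaction energy in electronic energy between the minima at the two ends of the path at ωB97M-V/def2-TZVP//B3LYP-D3(BJ)/def2-SVP in the gas phase. The calculation also finds a -55.0 kcal/mol reaction energy in electronic energy between the minima at the two ends of the path at B3LYP-D3(BJ)/def2-SVP in the gas phase.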